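`FC(F)[C:6]#[N+:9][S-:8].CC(=O)O[CH:7]=[C:1](C)C`

What stays the same in both reactions is the alkene partner, `CC(=O)O[CH:7]=[C:1](C)C`, with an ester oxygen on C7 and two methyl groups on C1, and the three-atom chain of C6, N9 and S8 that meets it. We write the difluoromethyl member on the board: `FC(F)[C:6]#[N+:9][S-:8].CC(=O)O[CH:7]=[C:1](C)C>>CC(=O)O[C@H:7]1[C:6](C(F)F)=[N:9][S:8][C:1]1(C)C`. Two bonds form in the same step, C6-C7 and S8-C1, and C7-C1 drops to a single bond and C6-N9 to a double bond, leaving the ring of `CC(=O)O[C@H:7]1[C:6](C(F)F)=[N:9][S:8][C:1]1(C)C`. The hydrogen member starts from `[CH:6]#[N+:9][S-:8]`, with a hydrogen on C6 in place of the difluoromethyl group. The one change therefore sits directly on an atom that gains a bond.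

What does that do to the barrier? And how far along the chain can we trace it at the transition state? Throughout, energies are given in electronic energy at ωB97M-V/def2-TZVP//B3LYP-D3(BJ)/def2-SVP in the gas phase, unless something else is named, and a barrier is counted from the separated molecules. In the calculation, from the hydrogen member to the difluoromethyl member the barrier in electronic energy above the separated molecules at ωB97M-V/def2-TZVP//B3LYP-D3(BJ)/def2-SVP in the gas phase goes down by 2.6 kcal/mol, from 11.3 kcal/mol to 8.7 kcal/mol. For the barriers at the level of the geometries, the barrier in electronic energy above the separated molecules at B3LYP-D3(BJ)/def2-SVP in the gas phase for the hydrogen member, 6.5 kcal/mol, is higher than that for the difluoromethyl member, 2.9 kcal/mol.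

Now to the transition states. Here charges are IAO charges and bond orders are Wiberg bond orders in the IAO basis, at B3LYP-D3(BJ)/def2-SVP, and the transition state is early in both members. We begin at the atom that carries the group, C6. How long is the new bond it is making? C6-C7 at the transition state of the difluoromethyl member, 2.21 Å, is longer than that bond at the transition state of the hydrogen member, 2.17 Å. And what of S8-C1 at the other end of the chain, and of the two alkene carbons? The two members are about the same in the S8-C1 distance, the charge on C7 and the charge on C1, all at the transition state.

Where does each reaction end, once the ring is closed? The reaction energy in electronic energy between the separate, relaxed molecules of the two sides at ωB97M-V/def2-TZVP//B3LYP-D3(BJ)/def2-SVP in the gas phase for the difluoromethyl member, -58.9 kcal/mol, is lower than that for the hydrogen member, -51.1 kcal/mol.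

Back at the transition states, what charge sits on C6? The charge on C6 at the transition state of the hydrogen member, -0.05 e, is more negative than that at the transition state of the difluoromethyl member, 0.04 e. And on S8, three atoms round the chain? The charge on S8 at the transition state of the difluoromethyl member, 0.03 e, is more positive than that at the transition state of the hydrogen member, -0.02 e.

Does the charge on S8 go along with the barrier here?

In this pair the lower barrier in electronic energy above the separated molecules at ωB97M-V/def2-TZVP//B3LYP-D3(BJ)/def2-SVP in the gas phase goes with the more positive charge on S8 at the transition state.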